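In `COC(=O)CC[C:7]#[CH:9].C[S:4][OH:2]>>COC(=O)CC[C:7](=[CH2:9])[S@@:4](C)=[O:2]`, C9-H2 and C7-S4 have to form and O2-H2 has to break. As drawn, from left to right, this step is a syn addition of a sulfenic acid to an alkyne over five centres, giving the vinyl sulfoxide. Partner A is `[CH:9]#[C:7]CCC(=O)OC`, which bears C7 and C9, and partner B is `C[S:4][OH:2]`, which bears H2, O2 and S4.

Read the drawing atom by atom. C9 is the terminal carbon of the alkyne and already carries a hydrogen of its own. C7 is the inner alkyne carbon and carries the chain that leads to the ester group. S4 holds a methyl group and O2, and O2 holds H2. In the product, the former H2 sits on C9, which has become a methylene end, while S4 sits on C7 and still holds O2 and its methyl group. The C9-C7 link is drawn triple on the left and double on the right, and the S4-O2 link is drawn single on the left and double on the right.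

Do all these changes happen in a single passage, or does an intermediate lie between them? The path runs in one stage.

What does the structure look like at the top of that passage? The saddle point, which has a single imaginary frequency of 725i cm-1, shows 1.47 Å for C9-H2 and 2.35 Å for C7-S4 and 1.14 Å for O2-H2 at the transition state. For scale, the path begins with an O2-H2 distance of 0.98 Å at the reactant end of the path and closes with a C9-H2 distance of 1.10 Å at the product end of the path and a C7-S4 distance of 1.84 Å.

How far has each bond come at that point? Bond orders are Wiberg bond orders in the IAO basis and charges are IAO charges, at B3LYP-D3(BJ)/def2-SVP. C9-H2 stands at 37% of its change in bond order at the transition state, C7-S4 stands at 47% of its change in bond order and O2-H2 stands at 34% of its change in bond order. At the transition state, C9-H2 and O2-H2 are about equally far along. The three forming and breaking bonds have made 39% of their change in bond order on average at the transition state, and this is an early transition state.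

Which atoms carry the motion across the saddle point? Of the stretching of the three forming and breaking bonds in the imaginary mode, C9-H2 makes up 56%. In the same mode, of the stretching of the three forming and breaking bonds in the imaginary mode, O2-H2 makes up 41%.

Which partner gives electrons? Partner B has given up 0.17 e of charge at the transition state, and partner A has taken up 0.17 e of charge at the transition state. The frontier orbitals can be set beside this: the gap from the HOMO of partner A to the LUMO of partner B at B3LYP-D3(BJ)/def2-SVP, 7.2 eV, is larger than the gap from the HOMO of partner B to the LUMO of partner A at B3LYP-D3(BJ)/def2-SVP, 6.2 eV.

How high is the climb to this structure? Unless the sentence names something else, read every energy as electronic energy at ωB97M-V/def2-TZVP on geometries from B3LYP-D3(BJ)/def2-SVP in the gas phase and every barrier as measured from the complex of the two partners. The calculation gives a barrier that comes to 20.4 kcal/mol above the complex of the two partners, in electronic energy at ωB97M-V/def2-TZVP//B3LYP-D3(BJ)/def2-SVP in the gas phase.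

What does it cost to bend each partner into shape? The electronic distortion energy of partner A at B3LYP-D3(BJ)/def2-SVP in the gas phase, 20.4 kcal/mol, is larger than that of partner B, 16.5 kcal/mol. The 20.4 kcal/mol of electronic energy to distort partner A, the 16.5 kcal/mol of electronic energy to distort partner B and the electronic interaction energy of -31.0 kcal/mol between them add up to the barrier of 5.9 kcal/mol in electronic energy above the separated molecules at B3LYP-D3(BJ)/def2-SVP in the gas phase.

Where does the step end? It closes with a reaction energy that comes to -23.4 kcal/mol between the minima at the two ends of the path, in electronic energy at ωB97M-V/def2-TZVP//B3LYP-D3(BJ)/def2-SVP in the gas phase.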